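Question: starting from the drawn structures of `C=C(C)N` and `NN1CN1`, follow the transfer of a hydrogen and an amino group to the alkene along its path, and say where the transition state lies, in what sequence the bonds change and what the climb costs.

Answer. Read the structures as drawn. In `C[C:4](N)=[CH2:9]`, C4 carries a methyl group and an amino group and is doubly bonded to C9, a terminal methylene carbon. In `C1[NH:6][N:8]1[NH2:2]`, the ring has three atoms: one carbon and the two nitrogens N6 and N8. N6 bears the hydrogen H6, and N8 bears the exocyclic amino nitrogen N2. The products are `C1[N:6]=[N:8]1` and `C[C:4]([CH3:9])(N)[NH2:2]`. To get there, C9-H6 forms and C4-N2 forms, while H6-N6 breaks and N2-N8 breaks. N8-N6 rises to a double bond, and C4-C9 drops to a single bond. The reacting atoms H6, N6, N8, N2, C4 and C9 close a ring of six atoms at the transition state.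

What would one expect from the structures alone? The forecaster reasoned that the amino and methyl groups on C4 push electron density onto C9, so that C9 should be the natural site for the hydrogen. It reasoned that C4 would take up N2 only once positive charge begins to build there. The hydrogen transfer was therefore expected to run ahead of the cleavage of the bond between N2 and N8. The forecaster thought that both events are coupled through the same developing double bond in the small ring, so that a single passage with no intermediate should result. The forecaster judged the rigid ring demanding for the cyclic arrangement, and it expected a barrier that is not prohibitive. The forecaster argued that the leading hydrogen transfer is easy and the step releases energy, so that the transition state should sit near the middle of the path.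

Now the computed path. Two conventions come in here: by bond order is meant the Wiberg bond order in the IAO basis, by charge the IAO charge, and energies are given in electronic energy at B3LYP-D3(BJ)/def2-SVP in the gas phase, unless something else is named, and a barrier is counted from the complex of the two partners.

The place to look is the top of the profile, at the hydrogen between N6 and C9 and at the amino nitrogen between N8 and C4: at 40% of the stretch of the path in which the bonds change the electronic energy at B3LYP-D3(BJ)/def2-SVP in the gas phase is 44.5 kcal/mol above the complex of the two partners, with C9-H6 at 1.14 Å (bond order 0.79), C4-N2 at 2.33 Å (0.21), H6-N6 at 1.85 Å (0.13), N2-N8 at 1.45 Å (0.97). The transition state comes at 40% of the stretch of the path in which the bonds change. On its position, the blind forecast that the transition state would be central holds: judged by how far the bond changes have come, the transition state is central.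

What remains is the amino group. Beyond the top, look at the two bonds of N2: at 74% of the stretch of the path in which the bonds change the electronic energy at B3LYP-D3(BJ)/def2-SVP in the gas phase is 25.1 kcal/mol above the complex of the two partners, with C9-H6 at 1.10 Å (bond order 0.90), C4-N2 at 1.73 Å (0.76), H6-N6 at 2.07 Å (0.04), N2-N8 at 1.74 Å (0.53).

For the sequence, the hydrogen pair is settled in one clause: along the path H6-N6 and C9-H6 change together. The heavy-atom pair is settled in another: along the path N2-N8 lags behind C4-N2. Across the two pairs, the blind forecast that H6-N6 would change before N2-N8 along the path holds: along the path H6-N6 changes before N2-N8. The forecast that the path would run in one stage holds: the path has a single stage.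

How high is the climb? The path's own top corresponds to a barrier in electronic energy above the complex of the two partners at B3LYP-D3(BJ)/def2-SVP in the gas phase that comes to 44.5 kcal/mol. A single-point energy on the same geometries yields a barrier in electronic energy above the complex of the two partners at ωB97M-V/def2-TZVP//B3LYP-D3(BJ)/def2-SVP in the gas phase that comes to 50.4 kcal/mol. Regarding the height, the blind forecast of 29.0 kcal/mol for the barrier in electronic energy above the complex of the two partners at B3LYP-D3(BJ)/def2-SVP in the gas phase was 15.5 kcal/mol too low.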